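A: Take the groups in `C1=CC(Oc2c1c(c(cc2)C(/C=C/c1c(OC[CH:2]=[CH2:6])[c:4]cc(C=O)c1)=O)O)(C)C>>c1(/C=C/C(c2ccc3OC(C)(C)C=Cc3c2O)=O)c2[c:4]([C@H:2](CO2)[CH2:6])cc(c1)C=O` in turn. C4 is the radical carbon of the aryl ring. One ring neighbour of C4 carries the oxygen of the allyl group, and the other ring neighbour bears a hydrogen. That oxygen holds a methylene, and this methylene sits on C2, the inner alkene carbon. C6 is the terminal alkene carbon.

B: Which bonds change?

A: C2-C4 forms, and C6-C2 turns into a single bond. In the product the radical centre is C6, and a new ring holds C4, its oxygen-bearing neighbour, the oxygen, the methylene and C2.

A: The step is an attack of an aryl radical on an allyl group that makes a five-membered ring.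

B: How far apart do C2 and C4 stand at the transition state, and how much has the alkene bond changed there?

A: The transition state has C2-C4 of length 2.31 Å in the transition structure and a C6-C2 distance of 1.34 Å at the transition state.

B: And the structures on either side of it?

A: The calculation returns C6-C2 at 1.32 Å at the path's reactant end. On the other side of the step stand a C6-C2 distance of 1.48 Å at the path's product end and a C2-C4 distance of 1.52 Å at the product end of the path.

B: How large is the barrier?

A: For the energies, the zero is the path's first minimum, in gas-phase electronic energy. The neural network potential OrbMol v2 provided both energies and geometries. The calculation puts the step at a 2.5 kcal/mol barrier. The barrier rests on one initial conformer.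

B: And where does the step finish?

A: The computed step has a -33.9 kcal/mol reaction energy, from one end of the path to the other. The potential was trained to match ωB97M-V/def2-TZVPD.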